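In `C[C:3](N)=[O:9]` the carbon C3 carries a methyl group and an amino group and is double-bonded to the oxygen O9. In `[H]/N=[CH:7]/[CH2:4]C` the imine carbon C7 bears a hydrogen, is double-bonded to a nitrogen that has a hydrogen of its own, and is singly bonded to C4, a methylene carbon with a methyl group on it. Neither partner carries a formal charge. The step as drawn is `C[C:3](N)=[O:9].[H]/N=[CH:7]/[CH2:4]C>>[H]/N=[CH:7]/[O:9][C:3](C)(N)[CH2:4]C`.

Read from left to right, C4 leaves C7 and ends on C3, while O9 ends on C7. Two bonds form, C4-C3 and C7-O9; C4-C7 breaks, and C3-O9 drops to a single bond. The reacting atoms make up a ring of four atoms at the transition state. In the drawn product, C3 carries the methyl, amino and ethyl groups, and O9 links it to C7, which is still double-bonded to nitrogen.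

The forecaster reasoned that cleaving a strong, unpolarized carbon-carbon sigma bond in a four-membered arrangement would be very costly. It judged that neither the amino group on C3 nor the imine nitrogen on C7 would do much to ease this. The forecaster expected the lone pair of O9 to reach toward C7 with the least effort. It reasoned that the alkyl transfer would be the expensive event and that the transition state should therefore lie late. The forecaster thought that C4-C7 would be largely stretched at that point, while C4-C3 would be only partly formed. It inferred that the breaking of C4-C7 would run ahead of the forming of C4-C3. The forecaster argued that the closure at oxygen and the alkyl shift would be out of step, so the path should run in two stages.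

In what comes next, barriers are counted from the complex of the two partners; unless something else is named they are given in electronic energy, in the gas phase, at B3LYP-D3(BJ)/def2-SVP. By bond order is meant the Wiberg bond order in the IAO basis.

The atoms to watch along the path are O9, C7 and C4. 1% into the stretch of the path in which the bonds change, the electronic energy at B3LYP-D3(BJ)/def2-SVP in the gas phase stands at 28.3 kcal/mol above the complex of the two partners; C4-C3 is 2.67 Å long (bond order 0.01), C7-O9 is 2.01 Å long (0.14), C4-C7 is 1.53 Å long (0.99).

Where does the transition state lie? The transition state comes at 49% of the stretch of the path in which the bonds change. On the position of the saddle point, the blind forecast that the transition state would be late does not hold: the three forming and breaking bonds have made 46% of their change in bond order at the transition state, on average: by that measure (under 40% early, over 60% late) it is central; where it lies on the way, in per cent of the stretch, is another measure.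

At that saddle point the calculation gives a barrier of 89.4 kcal/mol in electronic energy above the complex of the two partners at ωB97M-V/def2-TZVP//B3LYP-D3(BJ)/def2-SVP in the gas phase. Next to it stands a barrier of 86.2 kcal/mol in electronic energy above the complex of the two partners at B3LYP-D3(BJ)/def2-SVP in the gas phase. The blind forecast of 60.0 kcal/mol for the barrier in electronic energy above the complex of the two partners at B3LYP-D3(BJ)/def2-SVP in the gas phase was 26.2 kcal/mol too low.

And do the bonds change together or one after the other? Along the path C7-O9 changes before C4-C3. For the two carbon-carbon bonds at C4, the blind forecast that C4-C7 would change before C4-C3 along the path has the numbers leaning its way: those given below for a point beyond the saddle put C4-C7 ahead, though it does not lead by enough on every measure for a firm call. The forecast that the path would run in two stages does not hold: the path runs in one stage.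

Beyond the saddle point the atoms to watch are C3 and C4. 74% into the stretch of the path in which the bonds change, the electronic energy at B3LYP-D3(BJ)/def2-SVP in the gas phase stands at 65.9 kcal/mol above the complex of the two partners; C4-C3 is 2.11 Å long (bond order 0.68), C7-O9 is 1.38 Å long (0.94), C4-C7 is 2.44 Å long (0.06).

At 74% of that stretch the path is not yet at its end: the energy there lies 53.7 kcal/mol above the minimum at the product end of the path. The calculation arrives at a reaction energy of 12.2 kcal/mol in electronic energy between the minima at the two ends of the path at B3LYP-D3(BJ)/def2-SVP in the gas phase.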